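The bonds to be made and broken can be read from the reaction as drawn, `CCC[Se:2]C.C1CC1[C:9](=[O:8])[O:4][OH:1]>>CCC[Se@@:2](C)=[O:1].C1CC1[C:9]([OH:8])=[O:4]`. Se2-O1 and H1-O8 form; O1-H1 and O1-O4 break. As drawn, from left to right, this step is an oxidation of a selenide to the selenoxide by a peracid.

In the reactants, Se2 carries a propyl group and a methyl group. O1 is bound to H1 and to O4, and O4 is bound to C9. C9 also carries O8 as its carbonyl oxygen, together with the three-membered ring. From the drawing, O1 passes from O4 to Se2, and H1 passes from O1 to O8. On the acid side, C9-O8 drops to a single bond and O4-C9 rises to a double bond. The saddle point and the minima on both sides were optimised at B3LYP-D3(BJ)/def2-SVP, and every other level named below is a single point on those geometries.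

Three questions are open. How high is the barrier of this step? What does the number become when the count starts from the complex of the two partners? And how far does the number differ from level to level?

Unless something else is named, an energy here is an electronic energy at B3LYP-D3(BJ)/def2-SVP in the gas phase and a barrier is counted from the separated molecules. The calculation assigns this step a 0.5 kcal/mol barrier at B3LYP-D3(BJ)/def2-SVP in the gas phase, in electronic energy, above the separated molecules. The two partners also meet in a complex, and from that minimum the step has an 8.6 kcal/mol barrier at B3LYP-D3(BJ)/def2-SVP in the gas phase, in electronic energy, above the complex of the two partners. Counted from the complex of the two partners the barrier in electronic energy at B3LYP-D3(BJ)/def2-SVP in the gas phase is 8.1 kcal/mol higher than counted from the separated molecules. Keep basis-set superposition in mind: with a double-zeta basis, partners that sit close use each other's basis functions, so the complex and the saddle point both come out a few kcal/mol too low relative to the separated molecules.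

Now the other levels, each a single point on those geometries. The saddle point and its minima yield a 6.2 kcal/mol barrier at PBE0-D3(BJ)/def2-TZVP//B3LYP-D3(BJ)/def2-SVP in the gas phase, in electronic energy, above the separated molecules. The second single point yields a 12.1 kcal/mol barrier at ωB97M-V/def2-TZVP//B3LYP-D3(BJ)/def2-SVP in the gas phase, in electronic energy, above the separated molecules.

Now the reaction energies, which take the relaxed molecules on both sides of the drawn reaction. At the level of the geometry, the step comes with a -24.6 kcal/mol reaction energy at B3LYP-D3(BJ)/def2-SVP in the gas phase, in electronic energy, between the separate, relaxed molecules of the two sides. The single point on those minima taken above yields a -31.6 kcal/mol reaction energy at PBE0-D3(BJ)/def2-TZVP//B3LYP-D3(BJ)/def2-SVP in the gas phase, in electronic energy, between the separate, relaxed molecules of the two sides. The remaining single point yields a -30.3 kcal/mol reaction energy at ωB97M-V/def2-TZVP//B3LYP-D3(BJ)/def2-SVP in the gas phase, in electronic energy, between the separate, relaxed molecules of the two sides.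

What remains is the shift of the barrier against the level of the geometry, taken in the same order of levels. For the saddle point of this step, going from B3LYP-D3(BJ)/def2-SVP to PBE0-D3(BJ)/def2-TZVP//B3LYP-D3(BJ)/def2-SVP, in electronic energy in the gas phase, raises the barrier, counted from the separated molecules, by 5.7 kcal/mol. For the same saddle point, going from B3LYP-D3(BJ)/def2-SVP to ωB97M-V/def2-TZVP//B3LYP-D3(BJ)/def2-SVP, in electronic energy in the gas phase, raises the barrier, counted from the separated molecules, by 11.6 kcal/mol.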